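The question is what happens in `CN[C:5]#[N:3].C/[CH:4]=[C:9](/C)[NH2:2]>>[H]/[N:2]=[C:9](\C)[CH:4](C)/[C:5](NC)=[N:3]\[H]`: which bonds change, how high the barrier is and what the transition state looks like.

The forecaster pictured a concerted addition across the triple bond. C4 would attack C5, and H2 would migrate from N2 to N3 in the same cyclic motion. The forecaster reasoned that N2 should push electron density into C4 and make it a good carbon nucleophile. It expected the methyl groups on C4 and C9 to add a little donor character. The forecaster argued that the methylamino group on C5 would donate into the triple bond and make C5 a reluctant electrophile. It reasoned that the short triple bond and a linear carbon hard to bend would make the cyano group a poor partner anyway. It expected the hydrogen transfer to arrive late, since N3 should gain basicity only as the carbon-carbon bond developed. The forecaster concluded that all of this should push the barrier upward.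

The forecaster pictured C5-C4 as advanced but unfinished at the saddle point. It expected H2 to stand between the two nitrogens with N2-H2 stretched. The forecaster reasoned that the nitrile would be a poor acceptor, and that C5-C4 would have to form substantially before H2 moved. It concluded that the transition state would be central.

Now to the calculation. Of the two molecules, partner A is `C/[CH:4]=[C:9](/C)[NH2:2]`, which bears N2, C4, H2 and C9, and partner B is `CN[C:5]#[N:3]`, which bears N3 and C5. C5 carries the methylamino group, C4 and C9 each carry a methyl group, and N2 stands on C9. As drawn, C5-C4 and N3-H2 form and N2-H2 breaks, while C9-C4 drops to a single bond, C5-N3 drops to a double bond and C9-N2 rises to a double bond.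

In all that comes now, energies are given in electronic energy at ωB97M-V/def2-TZVP//B3LYP-D3(BJ)/def2-SVP in the gas phase, unless something else is named, and a barrier is counted from the complex of the two partners. The partners pay for reaching the saddle point through distortion: the electronic distortion energy of partner A at B3LYP-D3(BJ)/def2-SVP in the gas phase, 26.0 kcal/mol, is larger than that of partner B, 16.4 kcal/mol. Against that stands an electronic interaction energy of -30.4 kcal/mol between the two distorted partners at the transition state at B3LYP-D3(BJ)/def2-SVP in the gas phase. The 26.0 kcal/mol of electronic energy to distort partner A, the 16.4 kcal/mol of electronic energy to distort partner B and the electronic interaction energy of -30.4 kcal/mol between them add up to the barrier of 12.0 kcal/mol in electronic energy above the separated molecules at B3LYP-D3(BJ)/def2-SVP in the gas phase. For the height that counts here, the calculation gives a barrier of 28.9 kcal/mol in electronic energy above the complex of the two partners at ωB97M-V/def2-TZVP//B3LYP-D3(BJ)/def2-SVP in the gas phase. The blind forecast of 31.0 kcal/mol for the barrier in electronic energy above the complex of the two partners at ωB97M-V/def2-TZVP//B3LYP-D3(BJ)/def2-SVP in the gas phase was 2.1 kcal/mol too high. The step as a whole comes with a reaction energy of -16.5 kcal/mol in electronic energy between the minima at the two ends of the path at ωB97M-V/def2-TZVP//B3LYP-D3(BJ)/def2-SVP in the gas phase.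

Next, the geometry of the saddle point. The new carbon-carbon bond ends at C5-C4 at 1.54 Å at the product end of the path, and the optimised structure has C5-C4 at 1.98 Å at the transition state. The forecast of 2.05 Å for C5-C4 was 0.07 Å too long, which counts as a hit. The bond that breaks starts from N2-H2 at 1.01 Å at the reactant end of the path, and the optimised structure has N2-H2 at 1.14 Å at the transition state. The forecast of 1.25 Å for N2-H2 was 0.11 Å too long. The hydrogen is received by N3, and the path shows N3-H2 at 1.49 Å and then N3-H2 at 1.02 Å at the product end of the path.

That leaves the question of how far the bonds have come, and for it by bond order is meant the Wiberg bond order in the IAO basis, by charge the IAO charge, at B3LYP-D3(BJ)/def2-SVP. The saddle point has C5-C4 with a bond order of 0.46 at the transition state, N3-H2 with a bond order of 0.28 and N2-H2 with a bond order of 0.62. The remaining bonds show C9-C4 with a bond order of 1.32, C9-N2 with a bond order of 1.42 and C5-N3 with a bond order of 2.26. C5-C4 stands at 49% of its change in bond order, and N3-H2 stands at 31% of its change in bond order. N2-H2 stands at 32% of its change in bond order. The three forming and breaking bonds have made 37% of their change in bond order on average. The blind forecast that the transition state would be central does not hold: this is an early transition state.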